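The bonds to be made and broken are named here by the atom labels of the drawn reaction, `Clc1c[n:3][c:9]([N:6]=[N+:4]=[N-:2])s1>>Clc1c[n:3]2[n:2][n:4][n:6][c:9]2s1`. The step drawn here, read from left to right, is an azide-tetrazole ring closure. N3-N2 is the one bond that forms, and every connection drawn in the reactant is still there in the product. The reactant is a neutral molecule built on a five-membered thiazole ring of sulfur, C9, N3 and two further carbons. C9 stands between N3 and sulfur and carries the azide group through N6. Of the two further carbons, one is bonded to N3 and carries a hydrogen, and the other is bonded to sulfur and carries the chlorine. The azide group is a chain of three nitrogens, N6, N4 and N2, with a formal positive charge on N4 and a formal negative charge on the terminal N2. N3 has two ring neighbours, C9 and a carbon, and carries no substituent. The chain starts at C9, the neighbour of N3, so joining its terminal N2 to N3 closes a ring of five atoms: N3, N2, N4, N6 and C9. C9-N6, a single bond in the reactant, gains double-bond character. N4-N2 is drawn as a double bond in the reactant and is a bond of the new ring in the product. The product is a neutral fused bicycle: a new tetrazole ring of four nitrogens and C9 shares C9-N3 with the thiazole ring, and N3 now bears three ring bonds, to C9, N2 and a carbon. The chlorine stays on its carbon beside sulfur. The geometries come from B3LYP-D3(BJ)/def2-SVP; the barriers, electronic energies in the gas phase, count from the reactant at its lowest located minimum. Between B3LYP/def2-SVP and B3LYP-D3(BJ)/def2-SVP this step's barrier moves by -0.6 kcal/mol: from 24.8 kcal/mol to 24.2 kcal/mol. The 355 steps of its class computed alike show -0.6 kcal/mol in the median for that change, eight of ten between -1.0 kcal/mol and -0.5 kcal/mol: this step lies inside that span. A next step of this class computed alike: its barrier at B3LYP/def2-SVP plus the class's median, give or take 0.4 kcal/mol, is what to expect at B3LYP-D3(BJ)/def2-SVP: it held in eight of ten or more of these steps. For this step the sum is 24.2 kcal/mol and the barrier at B3LYP-D3(BJ)/def2-SVP 24.2 kcal/mol: 0.0 kcal/mol apart, within the allowance.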